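`C=CC[N+:4](=[CH2:6])[O-:9].C[C:5]([N+](=O)[O-])=[CH2:2]`

Let us begin with the bonds. C6-C2 forms and O9-C5 forms. C6-N4 drops to a single bond, and C2-C5 drops to a single bond as well. We draw the two reactants side by side, `C=CC[N+:4](=[CH2:6])[O-:9]` and `C[C:5]([N+](=O)[O-])=[CH2:2]`. In the one, N4 carries a formal positive charge and an allyl group, O9 carries the formal negative charge, and C6 is a methylene end. In the other, C2 is the methylene end of the alkene, and C5 bears both a methyl group and the nitro group. The product is `C=CC[N:4]1[CH2:6][CH2:2][C@:5](C)([N+](=O)[O-])[O:9]1`, a saturated five-membered ring in which O9 links N4 and C5. At the transition state the reacting atoms form a ring of five atoms, and its shape is endo.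

Now we ask how high this saddle point lies. And high above what? Before we write any energy on the board we fix our convention: the level is ωB97M-V/def2-TZVP//B3LYP-D3(BJ)/def2-SVP in the gas phase and the energies are given in electronic energy, unless something else is named; a barrier is counted from the separated molecules. On that footing we write down a barrier in electronic energy above the separated molecules at ωB97M-V/def2-TZVP//B3LYP-D3(BJ)/def2-SVP in the gas phase that comes to 5.5 kcal/mol.

Two molecules that meet can settle into a complex on the way to the saddle point, and that complex is a starting point of its own. How high is the climb from there? For the same saddle point the calculation gives a barrier in electronic energy above the complex of the two partners at ωB97M-V/def2-TZVP//B3LYP-D3(BJ)/def2-SVP in the gas phase that comes to 13.6 kcal/mol.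

How far apart do the two zeros lie where the geometries themselves were optimised? There, counted from the complex of the two partners the barrier in electronic energy at B3LYP-D3(BJ)/def2-SVP in the gas phase is 11.3 kcal/mol higher than counted from the separated molecules. Keep basis-set superposition in mind: with a double-zeta basis, partners that sit close use each other's basis functions, so the complex and the saddle point both come out a few kcal/mol too low relative to the separated molecules.

What remains is the level of theory, with every geometry left untouched. What does each level make of the same structures? Side by side, keeping the structures of the saddle point and of the minima on both sides as B3LYP-D3(BJ)/def2-SVP gave them, the barrier in electronic energy above the separated molecules in the gas phase is -1.6 kcal/mol at B3LYP-D3(BJ)/def2-SVP, 6.0 kcal/mol at M06-2X/def2-TZVP, 1.0 kcal/mol at ωB97X-D/def2-SVP and 5.5 kcal/mol at ωB97M-V/def2-TZVP. Against the geometry's own level we can write the shifts one by one, and going from B3LYP-D3(BJ)/def2-SVP to ωB97X-D/def2-SVP//B3LYP-D3(BJ)/def2-SVP, in electronic energy in the gas phase, raises the barrier, counted from the separated molecules, by 2.7 kcal/mol. For the other functional on our board, going from B3LYP-D3(BJ)/def2-SVP to M06-2X/def2-TZVP//B3LYP-D3(BJ)/def2-SVP, in electronic energy in the gas phase, raises the barrier, counted from the separated molecules, by 7.6 kcal/mol.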